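How close can someone get to the barrier and the transition state of this reaction from the drawn structures alone?

Let us go slowly, beginning with what the forecaster had in front of it. It saw the structures and the bonds that change, and it saw no number from the calculation. The reaction as drawn is `COC[N:3]=[N+:6]=[N-:9].Clc1ccc([C:1]#[CH:5])cc1>>COC[n:3]1[n:6][n:9][cH:5][c:1]1-c1ccc(Cl)cc1`. As drawn, from left to right, this step is a 1,3-dipolar cycloaddition of an azide to an alkyne. Partner A is `COC[N:3]=[N+:6]=[N-:9]`, which bears N3, N6 and N9, and partner B is `[CH:5]#[C:1]c1ccc(Cl)cc1`, which bears C1 and C5. In the drawn product, C1 carries the chlorophenyl ring and stands next to N3, which carries the methoxymethyl group. N3-C1 and N9-C5 are the two new bonds, and they close a ring of five atoms.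

Now follow the forecaster's reasoning on the barrier. The forecaster reasoned that neither partner was strongly activated. It expected an ordinary orbital match. It thought the tightening from the complex to the compact transition state would add to the barrier. The forecaster also thought that the aryl ring passing the methoxymethyl group would nudge the barrier slightly upward.

The next question was the shape of the transition state. The forecaster expected the two forming bonds to be unequal. It reasoned that N9 was the more electrophilic end of the azide. It reasoned that C5 was the more nucleophilic end of the alkyne because the aryl ring could stabilise developing positive character at C1. It expected N9-C5 to be shorter and more advanced than N3-C1. The forecaster reasoned that both distances would stay above their final lengths while bending of both partners would already be under way. It pictured a central transition state, midway along the path.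

Keep those expectations in mind as we turn to the calculation, beginning with its conventions. Here the level is ωB97M-V/def2-TZVP//B3LYP-D3(BJ)/def2-SVP in the gas phase, energies are told in free energy (low modes after Grimme, 1 M) and a barrier is measured from the complex of the two partners, save where something else is named.

Take the new bonds one at a time. The optimised structure has N3-C1 measuring 2.24 Å at the transition state, and the forecast of 2.30 Å for N3-C1 proved 0.06 Å too long, which counts as a hit. The second new bond appears with N9-C5 measuring 2.12 Å. The forecast of 2.15 Å for N9-C5 proved 0.03 Å too long, which counts as a hit. Further on come N3-C1 measuring 1.37 Å at the product end of the path and N9-C5 measuring 1.36 Å.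

Lengths alone tell us only part of the story, so let us look at the bonding as well. Bond orders are Wiberg bond orders in the IAO basis and charges are IAO charges, at B3LYP-D3(BJ)/def2-SVP. The forming bonds stand at an N3-C1 bond order of 0.25 at the transition state and an N9-C5 bond order of 0.33. Inside the partners, the saddle point has an N3-N6 bond order of 1.45, an N6-N9 bond order of 2.12 and a C1-C5 bond order of 2.48. How far has each forming bond travelled? N3-C1 has covered 20% of the way to its product bond order, and N9-C5 has covered 24% of the way to its product bond order. The two forming bonds have made 22% of their change in bond order on average. The calculation also assigns a synchronicity of 0.91 at the transition state. Along the path the bonds change in one stage. On the look of the transition state, the blind forecast that the transition state would be central does not hold: the saddle point is early.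

What about the partners as a pair? The gap from the HOMO of partner B to the LUMO of partner A at B3LYP-D3(BJ)/def2-SVP, 5.7 eV, is smaller than the gap from the HOMO of partner A to the LUMO of partner B at B3LYP-D3(BJ)/def2-SVP, 6.0 eV. At the saddle point we find a net charge of 0.01 e on partner A at the transition state and a net charge of -0.01 e on partner B at the transition state.

Energies come next. The whole step comes with a -60.2 kcal/mol reaction energy at ωB97M-V/def2-TZVP//B3LYP-D3(BJ)/def2-SVP in the gas phase, in free energy (low modes after Grimme, 1 M), between the minima at the two ends of the path. The electronic account of the climb is the easiest way in. The 19.0 kcal/mol of electronic energy to distort partner A, the 8.5 kcal/mol of electronic energy to distort partner B and the electronic interaction energy of -15.4 kcal/mol between them add up to the barrier of 12.1 kcal/mol in electronic energy above the separated molecules at B3LYP-D3(BJ)/def2-SVP in the gas phase. The climb from the complex comes out as a barrier of 24.3 kcal/mol at ωB97M-V/def2-TZVP//B3LYP-D3(BJ)/def2-SVP in the gas phase, in free energy (low modes after Grimme, 1 M), above the complex of the two partners. The blind forecast of 29.0 kcal/mol for the barrier in free energy (low modes after Grimme, 1 M) above the complex of the two partners at ωB97M-V/def2-TZVP//B3LYP-D3(BJ)/def2-SVP in the gas phase proved 4.7 kcal/mol too high.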